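The forecaster could see the structures, the bonds that change, the level and the medium; it could see no number of the calculation.

As drawn, the reaction is `C[S:5]Cc1cccc(Cl)c1.C[CH:6](C)[Cl:7]>>C[S@+:5](Cc1cccc(Cl)c1)[CH:6](C)C.[Cl-:7]`. As drawn, from left to right, this step is a bimolecular alkylation of a sulfide by an alkyl halide to a sulfonium salt. Partner A is `C[S:5]Cc1cccc(Cl)c1`, which bears S5, and partner B is `C[CH:6](C)[Cl:7]`, which bears C6 and Cl7.

What do the structures show? S5 carries a methyl group and a benzyl group, and the ring of that benzyl group bears a chlorine at the meta position. C6 carries two methyl groups, one hydrogen and Cl7. The new bond S5-C6 forms and C6-Cl7 breaks. Two neutral molecules go over into a sulfonium cation and a chloride anion.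

How high should the barrier be? The forecaster pictured S5 attacking C6 from the side opposite Cl7. The ring chlorine was expected to reduce the donor character of the sulfur slightly. The forecaster reasoned that sulfur would remain a competent nucleophile toward this carbon. The forecaster thought the two methyl groups on C6 would raise the barrier. The forecaster inferred a figure for the barrier from these points.

What should the transition state look like? The forecaster reasoned that a step building charge from two neutral partners should have a late transition state. The forecaster argued that chloride should be a good leaving group, and that C6-Cl7 should be strongly stretched. The forecaster expected S5-C6 to be still long at that point.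

How do the frontier orbitals of the two partners line up? The calculation finds the HOMO of partner A at -6.3 eV at B3LYP-D3(BJ)/ma-def2-SVP (with p functions on hydrogen) and the LUMO of partner B at 0.1 eV at B3LYP-D3(BJ)/ma-def2-SVP (with p functions on hydrogen). Set beside them stand the HOMO of partner B at -8.3 eV at B3LYP-D3(BJ)/ma-def2-SVP (with p functions on hydrogen) and the LUMO of partner A at -1.0 eV at B3LYP-D3(BJ)/ma-def2-SVP (with p functions on hydrogen). The gap from the HOMO of partner B to the LUMO of partner A at B3LYP-D3(BJ)/ma-def2-SVP (with p functions on hydrogen), 7.3 eV, is larger than the gap from the HOMO of partner A to the LUMO of partner B at B3LYP-D3(BJ)/ma-def2-SVP (with p functions on hydrogen), 6.4 eV.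

How high is the climb? For the energies from here on, unless something else is named, an energy here is an electronic energy at ωB97M-V/def2-TZVP on geometries from B3LYP-D3(BJ)/ma-def2-SVP (with p functions on hydrogen) in a conductor-like polarizable continuum model of acetonitrile, and a barrier is counted from the separated molecules; the geometries were optimised in that medium too. The step as drawn has a reaction energy in electronic energy between the separate, relaxed molecules of the two sides at ωB97M-V/def2-TZVP//B3LYP-D3(BJ)/ma-def2-SVP (with p functions on hydrogen) in a conductor-like polarizable continuum model of acetonitrile that comes to 2.0 kcal/mol. Between the two sides stands a barrier of 23.5 kcal/mol in electronic energy above the separated molecules at ωB97M-V/def2-TZVP//B3LYP-D3(BJ)/ma-def2-SVP (with p functions on hydrogen) in a conductor-like polarizable continuum model of acetonitrile. The blind forecast of 27.0 kcal/mol for the barrier in electronic energy above the separated molecules at ωB97M-V/def2-TZVP//B3LYP-D3(BJ)/ma-def2-SVP (with p functions on hydrogen) in a conductor-like polarizable continuum model of acetonitrile was 3.5 kcal/mol too high.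

How long is the bond being made? The optimised path has S5-C6 at 1.86 Å at the product end of the path and S5-C6 at 2.66 Å at the transition state. The forecast of 2.45 Å for S5-C6 was 0.21 Å too short.

And the bond to chlorine? The computed geometries have C6-Cl7 at 1.86 Å at the reactant end of the path and C6-Cl7 at 2.55 Å at the transition state. The forecast of 2.40 Å for C6-Cl7 was 0.15 Å too short, which counts as a hit.

How far has each bond come, and how much charge has moved between the partners? Bond orders are Wiberg bond orders in the IAO basis and charges are IAO charges, at B3LYP-D3(BJ)/ma-def2-SVP (with p functions on hydrogen). The saddle point carries S5-C6 with a bond order of 0.29 at the transition state and C6-Cl7 with a bond order of 0.33. S5-C6 stands at 31% of its change in bond order, and C6-Cl7 stands at 64% of its change in bond order. On average the two forming and breaking bonds stand at 48% of their change in bond order, with a synchronicity of 0.65 at the transition state. Partner A has given up 0.23 e of charge at the transition state, and partner B has taken up 0.23 e of charge at the transition state. Along the path the bonds change in one stage.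

As for the place of the saddle point along the path, the blind forecast that the transition state would be late does not hold: this is a central transition state.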